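Good morning, and look at this step with me: `Clc1[c:11](-c2cc([C@@H](C(O)=O)CC(O)=O)cc(c2O)-c2nc3cc(ccc3[nH]2)/C(N)=N/[H])[c:12]([O:9][CH2:2][CH:10]=[CH2:4])[cH:7][c:1]([cH:5]1)Cl>>c1(cc(c(c([C:11]2=C([CH:5]=[C:1]([C@@H:7]([C:12]2=[O:9])[CH2:4][CH:10]=[CH2:2])Cl)Cl)c1)O)-c1nc2c(ccc(c2)/C(=N/[H])N)[nH]1)[C@H](CC(=O)O)C(O)=O`. The forecaster reasoned that the chlorinated ring would be the costly part, since it would have to give up its aromatic character. As drawn, the step is the Claisen rearrangement of an allyl aryl ether.

Read the drawing with me. In the reactant, O9 is bonded to the ring carbon C12 and carries the allyl group through C2, and C4 is the terminal carbon of that group. C7 is a ring carbon with one hydrogen, bonded to C12. In the product, C7 bears a hydrogen and the allyl group, now attached through C4, and O9 is a carbonyl oxygen on C12. So C4-C7 forms and C2-O9 breaks.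

What sets the height of the barrier, to someone who knows only this? The forecaster reasoned that the loss of that ring character should be the main cost. It judged that the chlorine on C1 should change the barrier only slightly. The forecaster thought that the aryl group on C11 would mainly restrict the shapes open to the molecule. The forecaster assumed that the distant acid and ring portions would act mostly as spectators.

And the transition state? The forecaster pictured carbon-oxygen cleavage running in front of bond making. It reasoned that C2-O9 should be strongly stretched. It argued that C4-C7 should remain long because the ring would have to be disrupted.

Now to the numbers. Behind both geometries and energies stands the neural network potential OrbMol v2. One convention before we go on: the zero is the starting minimum, with gas-phase electronic energy, where nothing else is named.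

How high does the barrier lie? The calculation arrives at a 34.8 kcal/mol barrier, and the blind guess of 36.0 kcal/mol for the barrier lay 1.2 kcal/mol too high. The step also comes with a 6.7 kcal/mol reaction energy, from one end of the path to the other. One starting conformer lies behind the barrier.

What about the new bond? In the optimised structure you read C4-C7 at 2.16 Å at the saddle point, and the guess of 2.40 Å for C4-C7 ended up 0.24 Å too long. Set beside that is C4-C7 at 1.56 Å at the end of the path.

Next, the other bonds on our list. Wiberg bond orders are those of GFN2-xTB. The new bond carries a bond order of 0.35 for C4-C7 in the transition state. At the oxygen you find a bond order of 1.44 for O9-C12. Around the ring the computation yields a bond order of 1.20 for C12-C7, a bond order of 1.24 for C7-C1 and a bond order of 1.15 for C12-C11. Next to them stands a bond order of 1.54 for C1-C5. In the allyl group you see a bond order of 1.48 for C10-C2 and a bond order of 1.46 for C4-C10.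

That leaves the bond to oxygen. It shows a bond order of 0.32 for C2-O9. For its length, you can set C2-O9 at 1.44 Å in the path's first minimum beside a C2-O9 length of 2.07 Å at the saddle point. The guess of 2.20 Å for C2-O9 proved 0.13 Å too long. The potential was fitted to ωB97M-V with def2-TZVPD. One shift fitted to DFT on like steps lowered the energy of the saddle point by three tenths of a kcal/mol.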